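How high is the barrier of this step, when one saddle point can be quoted as several different numbers?

Begin with the drawing: `C[C:1]1=[C:3](F)[CH2:9][O:2][S@@:5](=O)[CH2:7]1>>C[C:1]([C:3](F)=[CH2:9])=[CH2:7].O=[S:5]=[O:2]`. C1 carries a methyl group and C3 carries a fluorine, and these two carbons share the ring double bond. C7 and C9 are the methylene carbons of the six-membered ring. C7 is bonded to S5 and C9 to O2, and S5 bears one further oxygen. Two bonds break, C7-S5 and C9-O2. C1-C3 drops to a single bond, while C7-C1, C3-C9 and O2-S5 each rise to a double bond. As drawn, from left to right, this step is a retro-hetero-Diels-Alder loss of sulfur dioxide from a sultine to a diene.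

From the structures alone, this ring would be expected to be fragile. The forecaster reasoned that the ring oxygen should be a good leaving partner, and that sulfur should gain stability on becoming sulfur dioxide. It reasoned that the barrier should reflect that fragility. The forecaster reasoned that forming sulfur dioxide and a conjugated diene should roughly offset the loss of two single bonds. It concluded that the electronic reaction energy should be slightly uphill.

Now to the height itself. Unless the sentence names something else, read every energy as electronic energy at ωB97M-V/def2-TZVP on geometries from B3LYP-D3(BJ)/def2-SVP in the gas phase and every barrier as measured from the reactant at its lowest located minimum. The calculation finds a barrier of 25.3 kcal/mol in electronic energy above the reactant at its lowest located minimum at ωB97M-V/def2-TZVP//B3LYP-D3(BJ)/def2-SVP in the gas phase. The blind forecast of 25.0 kcal/mol for the barrier in electronic energy above the reactant at its lowest located minimum at ωB97M-V/def2-TZVP//B3LYP-D3(BJ)/def2-SVP in the gas phase turned out 0.3 kcal/mol too low, which counts as a hit.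

Let us walk on from the bare electronic energy to the other kinds of energy. The next stop is a barrier of 23.4 kcal/mol in electronic energy with zero-point energy above the reactant at its lowest located minimum at ωB97M-V/def2-TZVP//B3LYP-D3(BJ)/def2-SVP in the gas phase. After that stands a barrier of 23.5 kcal/mol in enthalpy above the reactant at its lowest located minimum at ωB97M-V/def2-TZVP//B3LYP-D3(BJ)/def2-SVP in the gas phase. Then we reach a barrier of 23.4 kcal/mol in free energy (harmonic, 1 atm) above the reactant at its lowest located minimum at ωB97M-V/def2-TZVP//B3LYP-D3(BJ)/def2-SVP in the gas phase. Written as a shift, the barrier, counted from the reactant at its lowest located minimum, falls by 1.9 kcal/mol when free energy (harmonic, 1 atm) takes the place of electronic energy at B3LYP-D3(BJ)/def2-SVP in the gas phase.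

The treatment of low modes after Grimme gives each vibration an entropy between that of a harmonic oscillator and that of a free rotor, the softer the vibration the closer to the rotor, while zero-point energy and enthalpy stay harmonic. That treatment gives a barrier of 23.4 kcal/mol in free energy (low modes after Grimme, 1 atm) above the reactant at its lowest located minimum at ωB97M-V/def2-TZVP//B3LYP-D3(BJ)/def2-SVP in the gas phase. A change of standard state brings a barrier of 23.4 kcal/mol in free energy (harmonic, 1 M) above the reactant at its lowest located minimum at ωB97M-V/def2-TZVP//B3LYP-D3(BJ)/def2-SVP in the gas phase. With both changes in place, we arrive at a barrier of 23.4 kcal/mol in free energy (low modes after Grimme, 1 M) above the reactant at its lowest located minimum at ωB97M-V/def2-TZVP//B3LYP-D3(BJ)/def2-SVP in the gas phase.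

Now ask where the count starts. The minimum at the reactant end of the path is a starting point of its own, and from it we get a barrier of 25.3 kcal/mol in electronic energy above the minimum at the reactant end of the path at ωB97M-V/def2-TZVP//B3LYP-D3(BJ)/def2-SVP in the gas phase.

Last, look at where the step leads. The step has a reaction energy that comes to 5.1 kcal/mol in electronic energy between the minima at the two ends of the path at ωB97M-V/def2-TZVP//B3LYP-D3(BJ)/def2-SVP in the gas phase. It also has a reaction energy that comes to 7.7 kcal/mol in electronic energy between the minima at the two ends of the path at B3LYP-D3(BJ)/def2-SVP in the gas phase. We close with a reaction energy that comes to 7.3 kcal/mol in electronic energy between the separate, relaxed molecules of the two sides at ωB97M-V/def2-TZVP//B3LYP-D3(BJ)/def2-SVP in the gas phase. The blind forecast of 4.0 kcal/mol for the reaction energy in electronic energy between the separate, relaxed molecules of the two sides at ωB97M-V/def2-TZVP//B3LYP-D3(BJ)/def2-SVP in the gas phase turned out 3.3 kcal/mol too low.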